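`[CH3:7][OH:5].CC(C)OC[C:6](C)=[O:9]>>[CH2:7]=[O:5].CC(C)OC[C@H:6](C)[OH:9]`

`[CH3:7][OH:5].COC(C[C:6](C)=[O:9])OC>>[CH2:7]=[O:5].COC(C[C@@H:6](C)[OH:9])OC`

The two reactions shown share their class: either one, taken from left to right as drawn, is an uncatalysed transfer of two hydrogens from an alcohol to a carbonyl group.

The single change between the two structures is one group: an isopropoxy group in the isopropoxy member, a dimethoxymethyl group in the dimethoxymethyl member. On the left-hand side of each reaction stand methanol, `[CH3:7][OH:5]`, and a ketone: `CC(C)OC[C:6](C)=[O:9]` in the isopropoxy member, `COC(C[C:6](C)=[O:9])OC` in the dimethoxymethyl member. On the right-hand side stand formaldehyde, `[CH2:7]=[O:5]`, and a secondary alcohol: `CC(C)OC[C@H:6](C)[OH:9]` in the isopropoxy member, `COC(C[C@@H:6](C)[OH:9])OC` in the dimethoxymethyl member. In both members the right-hand side has two bonds that the left-hand side lacks, H7-C6 and H5-O9, and two bonds of the left-hand side are gone, H7-C7 and O5-H5. C7-O5 rises to a double bond, and C6-O9 drops to a single bond. The changed group stands on the methylene carbon attached to C6, one carbon removed from C6 on both sides of each reaction. It is bonded to that methylene carbon through its oxygen atom in the isopropoxy member, and through the carbon bearing the two methoxy groups in the dimethoxymethyl member.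

Lower means further towards the negative; at 1.0 kcal/mol or less apart, two reaction energies are too close to call; only the medium changes; the reaction energies stay electronic and at B3LYP-D3(BJ)/def2-SVP; the same structures, those optimised in the gas phase, are used in both media; either member's reaction energy is a difference between the separate, relaxed molecules of the two sides: right-hand side less left-hand side.

In the gas phase the isopropoxy member shows a reaction energy of 4.9 kcal/mol, the dimethoxymethyl member one of 6.1 kcal/mol; the difference comes to 1.2 kcal/mol, and the lower value belongs to the isopropoxy member.

Taken in a conductor-like polarizable continuum model of toluene, the reaction energy is 5.8 kcal/mol in the isopropoxy member's case and 6.8 kcal/mol in the dimethoxymethyl member's; with a difference of 1.0 kcal/mol no lower member is named.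

The dimethoxymethyl member's reaction energy less the isopropoxy member's equals the energy of an exchange on paper, in which the dimethoxymethyl member's reaction runs forwards and the isopropoxy member's backwards.

The isopropoxy member's reaction energy shifts by +0.9 kcal/mol between the gas phase and the conductor-like model of toluene; the dimethoxymethyl member's shifts by +0.7 kcal/mol; with its sign, the difference is +1.2 kcal/mol before and +1.0 kcal/mol after the change, 0.2 kcal/mol apart.

The count for this class covers 242 pairs built from 215 reactions: this change of medium shifts a reaction energy by 0.5 kcal/mol and the difference within a pair by 0.3 kcal/mol, median sizes; in eight pairs out of ten the difference changes by at most 0.6 kcal/mol; 153 pairs can be ranked in the gas phase, and in the conductor-like model of toluene the ranking is unchanged in 146, reversed in none and lost, as too close, in 7; this pair is part of that count.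

For one more pair from the class, the difference in the gas phase serves as the estimate in the conductor-like model of toluene, to within 0.6 kcal/mol eight times out of ten; the lower member stays the lower in 146 of 153 pairs that can be ranked; for a single reaction energy the median shift is 0.5 kcal/mol, above the difference's 0.3 kcal/mol yet under two times that; whether the continuum model is right in itself, these counts do not say.

In this pair the difference changes by 0.2 kcal/mol, within the rule's 0.6 kcal/mol; and a ranking is possible in the gas phase (the isopropoxy member lower) but not in the conductor-like model of toluene.

How often such an estimate holds was counted on some computed cases of the class; for further cases it may hold less often.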